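The bonds to be made and broken can be read off `C[C:4]#[N+:3][S-:9].CO[C:2]1=[CH:1]CCC1=O>>CO[C@@:2]12C(=O)CC[C@@H:1]1[S:9][N:3]=[C:4]2C`. C4-C2 and S9-C1 are the two new bonds, and no bond breaks as drawn. C2-C1 drops to a single bond, and C4-N3, drawn triple on the left, stands as a double bond on the right. As drawn, from left to right, this step is a 1,3-dipolar cycloaddition of a nitrile sulfide to an alkene.

The structures show where the new bonds go. In the chain C4, N3, S9, the nitrogen carries a formal positive charge and the terminal sulfur a formal negative one, while C4 bears a methyl group. In the five-membered ring of the other molecule, C2 bears the methoxy group and stands next to the ketone carbon, and C1 bears a hydrogen. C4 bonds to C2 and S9 bonds to C1, so a new five-membered ring closes from S9, N3, C4, C2 and C1, and it shares C2-C1 with the old ring.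

The saddle point and the minima on both sides were optimised at B3LYP-D3(BJ)/def2-SVP, and every other level here is a single point on those structures. How high is the barrier, what is the reaction energy, and how far do these numbers differ from level to level? What follows is electronic energy at B3LYP-D3(BJ)/def2-SVP in the gas phase wherever nothing else is named, with each barrier counted from the separated molecules. For the saddle point, the calculation gives a barrier in electronic energy above the separated molecules at B3LYP-D3(BJ)/def2-SVP in the gas phase that comes to 3.9 kcal/mol. The step as a whole has a reaction energy of -35.0 kcal/mol in electronic energy between the separate, relaxed molecules of the two sides at B3LYP-D3(BJ)/def2-SVP in the gas phase. What part does the dispersion term play in the barrier? At B3LYP-D3(BJ)/def2-SVP, in electronic energy, the D3(BJ) dispersion term lowers the barrier, counted from the separated molecules, by 11.3 kcal/mol.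

The next single point puts the step at a barrier in electronic energy above the separated molecules at B3LYP/def2-SVP//B3LYP-D3(BJ)/def2-SVP in the gas phase that comes to 15.2 kcal/mol. From reactants to product, it yields a reaction energy of -23.9 kcal/mol in electronic energy between the separate, relaxed molecules of the two sides at B3LYP/def2-SVP//B3LYP-D3(BJ)/def2-SVP in the gas phase.

A single point with another basis set supplies a barrier in electronic energy above the separated molecules at B3LYP/6-31G(d)//B3LYP-D3(BJ)/def2-SVP in the gas phase that comes to 16.3 kcal/mol. For the reaction as drawn, it has a reaction energy of -24.2 kcal/mol in electronic energy between the separate, relaxed molecules of the two sides at B3LYP/6-31G(d)//B3LYP-D3(BJ)/def2-SVP in the gas phase. Going from B3LYP-D3(BJ)/def2-SVP to B3LYP/6-31G(d)//B3LYP-D3(BJ)/def2-SVP, in electronic energy in the gas phase, raises the barrier, counted from the separated molecules, by 12.4 kcal/mol.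

With that basis set kept and another functional in place, the step has a barrier in electronic energy above the separated molecules at M06-2X/6-31G(d)//B3LYP-D3(BJ)/def2-SVP in the gas phase that comes to 7.9 kcal/mol. The two sides of the arrow are separated by a reaction energy of -39.6 kcal/mol in electronic energy between the separate, relaxed molecules of the two sides at M06-2X/6-31G(d)//B3LYP-D3(BJ)/def2-SVP in the gas phase. Going from B3LYP-D3(BJ)/def2-SVP to M06-2X/6-31G(d)//B3LYP-D3(BJ)/def2-SVP, in electronic energy in the gas phase, raises the barrier, counted from the separated molecules, by 4.0 kcal/mol.

The series closes with a single point whose functional and basis set both differ from those of the geometry's own level, and there the saddle point carries a barrier in electronic energy above the separated molecules at ωB97M-V/def2-TZVP//B3LYP-D3(BJ)/def2-SVP in the gas phase that comes to 8.5 kcal/mol. The reaction as a whole comes with a reaction energy of -42.2 kcal/mol in electronic energy between the separate, relaxed molecules of the two sides at ωB97M-V/def2-TZVP//B3LYP-D3(BJ)/def2-SVP in the gas phase. Going from B3LYP-D3(BJ)/def2-SVP to ωB97M-V/def2-TZVP//B3LYP-D3(BJ)/def2-SVP, in electronic energy in the gas phase, raises the barrier, counted from the separated molecules, by 4.6 kcal/mol.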